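`C[C:2]([CH3:1])=[C:3](C)[C:8](C1CC1)=[O:7]>>C[C:2](=[CH2:1])/[C:3](C)=[C:8](/C1CC1)[OH:7]`

`C[C:2]([CH3:1])=[C:3](C)[C:8](C#N)=[O:7]>>C[C:2](=[CH2:1])/[C:3](C)=[C:8](/C#N)[OH:7]`

The pair shown is made of two reactions of a single class: each time, from left to right as drawn, a [1,5] sigmatropic shift of hydrogen from a methyl group, cis to the carbonyl group, to the oxygen of an enone or enal, giving a dienol.

The cyclopropyl member and the cyano member share the same chain of reacting atoms. On the left-hand side of each, C1 is a methyl carbon on C2 and carries H1, C2 is double-bonded to C3, C3 is joined to the carbonyl carbon C8, and C8 is double-bonded to O7. On the right-hand side of each stands a dienol, with a methylene end at C1 and a hydroxyl group on C8. The H1-O7 bond is new on the right-hand side, and the H1-C1 bond is gone. C1-C2 rises to a double bond. C3-C8 rises to a double bond. C2-C3 drops to a single bond. C8-O7 drops to a single bond.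

The one group that is changed stands on C8. In the cyclopropyl member it is a three-membered carbon ring, joined to C8 through one ring carbon; in the cyano member it is a cyano group, joined to C8 through its carbon. On the left-hand side the group is on the carbonyl carbon, and on the right-hand side it is on the carbon that bears the hydroxyl group. Either way it stands on an atom whose bonds change, next to O7 and C3, and further off from C2, C1 and H1.

What is compared throughout is the electronic reaction energy in the gas phase; lower means more negative or less positive, and a lower member is named only where the two differ by more than 1.0 kcal/mol; both reaction energies are defined alike: the difference between the reactant and the product, each at its lowest located minimum, with the left-hand side subtracted; structures are not part of the comparison: reactants and products are those optimised at B3LYP-D3(BJ)/def2-SVP for both levels.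

Taken at B3LYP-D3(BJ)/def2-SVP, the reaction energy is 12.1 kcal/mol in the cyclopropyl member's case and 7.3 kcal/mol in the cyano member's; the difference comes to 4.8 kcal/mol, and the lower value belongs to the cyano member.

At ωB97M-V/def2-TZVP the reaction energy of the cyclopropyl member is 11.6 kcal/mol and that of the cyano member 5.8 kcal/mol: the cyano member is lower in reaction energy by 5.8 kcal/mol.

On paper, the cyano member's reaction forwards and the cyclopropyl member's backwards add up to an exchange, whose energy is the cyano member's reaction energy less the cyclopropyl member's.

From B3LYP-D3(BJ)/def2-SVP to ωB97M-V/def2-TZVP, -0.5 kcal/mol is the shift of the cyclopropyl member's reaction energy and -1.5 kcal/mol that of the cyano member's; that takes the difference from -4.8 kcal/mol to -5.8 kcal/mol: a change of 1.0 kcal/mol.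

Within the class (148 counted pairs from 120 reactions), a pair's difference changes by a median of 0.6 kcal/mol, against 0.8 kcal/mol for a reaction energy alone, both as sizes; in eight pairs out of ten the change is 1.2 kcal/mol or less; 89 pairs can be ranked at B3LYP-D3(BJ)/def2-SVP, and at ωB97M-V/def2-TZVP the ranking is unchanged in 65, reversed in 1 and lost, as too close, in 23; the pairs counted for the class include this pair.

For one more pair from the class, take the difference at ωB97M-V/def2-TZVP to be its value at B3LYP-D3(BJ)/def2-SVP: within 1.2 kcal/mol of that value eight times out of ten; in 65 of the 89 ranked pairs the lower member stays the same; for a single reaction energy the median shift is 0.8 kcal/mol: above a difference's 0.6 kcal/mol, yet under twice that; what is measured is the change of level, not the error of either level.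

Carried over unchanged, this pair's difference would be off by 1.0 kcal/mol, within the 1.2 kcal/mol allowed; the cyano member stays the lower member, at B3LYP-D3(BJ)/def2-SVP and at ωB97M-V/def2-TZVP.

How often such an estimate holds was counted on some computed cases of the class; for further cases it may hold less often.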